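Which bonds have to be made and which broken in `O=[N+]([O-])c1ccc(-c2ccc[c:5]([C:3](=O)[N:7]=[N+:4]=[N-:8])c2)cc1>>[N:8]#[N:4].O=[N+]([O-])c1ccc(-c2ccc[c:5]([N:7]=[C:3]=O)c2)cc1`? As drawn, from left to right, this step is a Curtius rearrangement. You make one new bond, C5-N7, and you break two, C5-C3 and N7-N4.

What do you have on the left? There is one molecule, an acyl azide. Its benzene ring carries the carbonyl carbon C3 on the ring carbon C5, and C3 is bonded to its oxygen and to the three-nitrogen chain N7, N4, N8. As drawn, N4 bears a positive formal charge and N8 a negative one. Count round the ring from C5 and you find another benzene ring in the meta position, and that ring has a nitro group para to the bond joining the two rings.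

And on the right? Now you have two molecules. The small one is dinitrogen, built from N4 and N8, and neither atom bears a formal charge in it. N4-N8 rises to a triple bond. The large one is an isocyanate, in which the ring carbon C5 holds N7 directly. C3-N7 rises to a double bond. What surrounds C3 in this product? It has only two neighbours, N7 and its oxygen, with a double bond to each. And N7? On the left its neighbours are C3 and N4; on the right they are C3 and C5.

Both levels are run on one set of geometries, from B3LYP-D3(BJ)/def2-SVP; by reaction energy is meant the difference between the separate, relaxed molecules of the two sides; the comparison is of electronic energies in the gas phase. This step's reaction energy is -44.0 kcal/mol at B3LYP-D3(BJ)/def2-SVP and -52.9 kcal/mol at ωB97M-V/def2-TZVP; that is a shift of -8.9 kcal/mol. Over 224 counted steps of this class, the shift has its median at -9.1 kcal/mol; -9.6 kcal/mol to -8.6 kcal/mol holds eight of ten; among those counted, this step lies inside that span. For a further step in this class, its reaction energy at B3LYP-D3(BJ)/def2-SVP less 9.1 kcal/mol stands for the one at ωB97M-V/def2-TZVP; the margin is 0.5 kcal/mol, as far as that span reaches from the median; the margin is on the shift between the two levels alone, not on how accurate either level is. For this step the rule yields -44.0 kcal/mol less 9.1 kcal/mol, that is -53.1 kcal/mol; at ωB97M-V/def2-TZVP the calculation gives -52.9 kcal/mol; 0.2 kcal/mol apart, inside the margin.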